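Problem. For the rearrangement `C=[N:6][n:4]1[n:1][n:5][c:9](C)[cH:2]1>>C=[N:6][CH:2]1[C:9](C)=[N:5][N:1]=[N:4]1`, how high is the barrier, and is the transition state early, central or late? On the convention wanted: the level is B3LYP-D3/TZVP in the gas phase and the energies are given in electronic energy, unless something else is named; a barrier is counted from the reactant as the data set optimised it on its own. The energies are the RGD1 data set's own, at B3LYP-D3/TZVP; the set assigned the saddle point to this reaction with a trained classifier and reports no path followed from it at a DFT level; bond orders and charges are ours, at B3LYP-D3(BJ)/def2-SVP on the data set's geometries.

Solution. Read the two drawn structures side by side. In the reactant `C=[N:6][n:4]1[cH:2][c:9](C)[n:5][n:1]1` the exocyclic imine nitrogen N6 is bonded to the ring nitrogen N4, and the neighbouring ring carbon C2 carries one hydrogen. In the product `C=[N:6][CH:2]1[N:4]=[N:1][N:5]=[C:9]1C` N6 is bonded to C2, which keeps its hydrogen and now has four single bonds. Two bonds change as drawn: C2-N6 forms and N4-N6 breaks. N4 and C2 are neighbours in the ring, so the three reacting atoms N6, N4 and C2 make a ring of three at the saddle point, and nothing but the one molecule takes part. The questions to answer are how much this shift costs, how open the triangle is, and where the saddle point stands between the two sides.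

How high is the barrier? The forecaster reasoned that the special stabilisation of the five-membered ring would be given up and would stay lost in the product. It thought that the transition state would inherit a good part of that cost. The forecaster argued that a migrating nitrogen held by two ring atoms in a small triangle would be poorly stabilised, and it thought that the lone pair and the double bond at N6 would give some relief. The calculation gives a barrier of 61.0 kcal/mol in electronic energy at B3LYP-D3/TZVP in the gas phase (above the reactant as the data set optimised it on its own). On that number: the blind forecast of 50.0 kcal/mol for the barrier in electronic energy at B3LYP-D3/TZVP in the gas phase (above the reactant as the data set optimised it on its own) came out 11.0 kcal/mol too low. For the balance between the two sides the calculation gives a reaction energy of 10.5 kcal/mol in electronic energy at B3LYP-D3/TZVP in the gas phase (between the molecules of the two sides, each as the data set optimised it on its own). For the back reaction it gives a reverse barrier of 50.5 kcal/mol in electronic energy at B3LYP-D3/TZVP in the gas phase (above the product as the data set optimised it on its own).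

How open is the triangle? The forecaster expected the breaking bond to be stretched but still clearly bonded, since it thought that N6 would leave an electronegative partner reluctantly. It expected the forming bond to be the longer of the two, because it pictured the new bond to carbon as only partly made at that point. The calculated saddle point has 2.14 Å for C2-N6 and 2.01 Å for N4-N6 at the transition state. For the forming bond, the forecast of 1.95 Å for C2-N6 came out 0.19 Å too short. For the breaking bond, the forecast of 1.70 Å for N4-N6 came out 0.31 Å too short.

Where does the saddle point stand? This is a matter of bond orders, and charges are IAO charges and bond orders are Wiberg bond orders in the IAO basis, at B3LYP-D3(BJ)/def2-SVP on the data set's geometries. The calculation gives a C2-N6 bond order of 0.34 at the transition state and an N4-N6 bond order of 0.38. On how far each has come: C2-N6 has made 32% of its change in bond order, and N4-N6 has made 67% of its change in bond order. Comparing these two shares, at the transition state, N4-N6 is further along than C2-N6. Over both bonds, the two forming and breaking bonds have made 49% of their change in bond order on average at the transition state, and this is a central transition state. The ring bonds answer as well, and among them the calculation gives an N4-N1 bond order of 1.50 at the transition state and a C9-C2 bond order of 1.35.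

The answer: a barrier of 61.0 kcal/mol in electronic energy at B3LYP-D3/TZVP in the gas phase (above the reactant as the data set optimised it on its own); a central transition state.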